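`CN(C)C(=O)[CH:4]=[N+:2]=[N-:9].C[C:7]1=[CH:3]C1`

I start where the forecaster started. The forecaster thought of a dipole adding across the double bond of a small carbon ring. I look at the same drawing. One molecule carries a chain C4, N2, N9, with a dimethylamide carbonyl group attached to C4. The other is a small ring made of carbons alone, with a methyl group on C7 and a hydrogen on C3. In the product C4 is joined to C7 and N9 is joined to C3. So two new bonds appear, and a new ring is fused onto the small one.

Now the forecaster's reasoning, step by step. The forecaster reasoned that the small ring would be a very willing partner, and it reasoned that the change of its two unsaturated carbons to saturated ones would bring the barrier down. The forecaster thought the dimethylamide group would steady the dipole and take some of that advantage back. On balance the barrier should be low for a cycloaddition. For the geometry, the forecaster expected the carbon-carbon contact to be the tighter of the two. It thought the carbon-nitrogen contact would stay somewhat longer. The forecaster argued that a reaction releasing so much energy should have an early transition state, with both new bonds still long.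

That is the forecast. I move to the calculation, and I fix the names before anything else: partner A is `CN(C)C(=O)[CH:4]=[N+:2]=[N-:9]`, which bears N2, C4 and N9, and partner B is `C[C:7]1=[CH:3]C1`, which bears C3 and C7.

Geometry comes next. I ask how close the ends have come at the saddle point, where the reacting atoms form a ring of five atoms and the amide carbonyl group is s-trans to the C4-N2 double bond. The optimised structure has C4-C7 measuring 2.32 Å at the transition state. The forecast of 2.25 Å for C4-C7 is 0.07 Å shorter than the calculated value and counts as a hit. I commit to that and go to the other end of the dipole. There I find N9-C3 measuring 2.28 Å. On this second contact, the forecast of 2.40 Å for N9-C3 is 0.12 Å longer than the calculated value and counts as a hit. For scale I note the finished bonds: the path ends with C4-C7 measuring 1.53 Å at the product end of the path and N9-C3 measuring 1.45 Å.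

Lengths are one gauge. Bond orders are another, and I need a convention for them: bond orders are Wiberg bond orders in the IAO basis and charges are IAO charges, at B3LYP-D3(BJ)/def2-SVP. With that settled, C4-C7 stands at 28% of its change in bond order at the transition state, and N9-C3 stands at 26% of its change in bond order. I also check the shape of the path: the path runs in one stage. Where does that put the saddle point along the way? The blind forecast that the transition state would be early holds: the saddle point is early.

Now the energies. One convention to state before any of them: unless something else is named, an energy here is an electronic energy with zero-point energy at ωB97M-V/def2-TZVP on geometries from B3LYP-D3(BJ)/def2-SVP in the gas phase, and a barrier is counted from the separated molecules. I want to know what the climb is made of, so I split it between the two molecules. The 19.6 kcal/mol of electronic energy to distort partner A, the 7.5 kcal/mol of electronic energy to distort partner B and the electronic interaction energy of -17.2 kcal/mol between them add up to the barrier of 9.9 kcal/mol in electronic energy above the separated molecules at B3LYP-D3(BJ)/def2-SVP in the gas phase. I take the bookkeeping as it stands and go on.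

What does the whole reaction give back? Between the two sides the computed balance is a -51.9 kcal/mol reaction energy in electronic energy with zero-point energy between the separate, relaxed molecules of the two sides at ωB97M-V/def2-TZVP//B3LYP-D3(BJ)/def2-SVP in the gas phase.

The height of the saddle point is the remaining question. The calculation puts it at a barrier of 17.4 kcal/mol in electronic energy with zero-point energy above the separated molecules at ωB97M-V/def2-TZVP//B3LYP-D3(BJ)/def2-SVP in the gas phase. Set against that number, the blind forecast of 8.0 kcal/mol for the barrier in electronic energy with zero-point energy above the separated molecules at ωB97M-V/def2-TZVP//B3LYP-D3(BJ)/def2-SVP in the gas phase lies 9.4 kcal/mol under the calculated value.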